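Start with what you can read off the drawing, `COC[C:6]1=[CH:3][CH2:8][N:1]=[N:9][C@@H:5]1c1ccccc1`. It is a six-membered ring. C5 carries the phenyl group and one hydrogen, and it is bonded to N9. Its neighbour C6 carries the methoxymethyl group and holds the ring's carbon-carbon double bond to C3. C8 is a methylene, bonded to N1, and N1 is double-bonded to N9.

What has to happen? C8-N1 breaks and C5-N9 breaks, and N1 and N9 leave as dinitrogen. C8-C3 rises to a double bond, C6-C5 rises to a double bond, N1-N9 rises to a triple bond, and C3-C6 drops to a single bond.

Where is the fork, then? Both paths change these same bonds, and they go by the name of the alkene that each one makes. The E-alkene path is `COC[C:6]1=[CH:3][CH2:8][N:1]=[N:9][C@@H:5]1c1ccccc1>>COC/[C:6]([CH:3]=[CH2:8])=[CH:5]/c1ccccc1.[N:1]#[N:9]`, and the Z-alkene path is `COC[C:6]1=[CH:3][CH2:8][N:1]=[N:9][C@H:5]1c1ccccc1>>COC/[C:6]([CH:3]=[CH2:8])=[CH:5]\c1ccccc1.[N:1]#[N:9]`. The two reactants differ only in the configuration drawn at C5, and they are mirror images, but the hand drawn is arbitrary: either enantiomer can take either path. In the E-alkene the phenyl group stands cis to the vinyl group. In the Z-alkene it stands cis to the methoxymethyl group.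

What would you expect from these structures alone? The forecaster reasoned that the E-alkene path would push the phenyl into the inner position of the new diene. There it would press on the hydrogen of C8, and it should lose overlap with the new double bond. On the Z-alkene path the phenyl should stay in the outer position, roughly coplanar with that double bond. Its cost would be a contact with the methoxymethyl group on C6. The forecaster judged that this flexible arm could rotate away at a penalty smaller than the inner one. The forecaster expected that the Z-alkene path would have the lower barrier, and it guessed a size for the gap between the two.

What follows is electronic energy at ωB97M-V/def2-TZVP on geometries from B3LYP-D3(BJ)/def2-SVP in the gas phase wherever nothing else is named, with each barrier counted from the reactant at its lowest located minimum. First the direction: the blind forecast that the Z-alkene path would have the lower barrier holds: the barrier in electronic energy above the reactant at its lowest located minimum at ωB97M-V/def2-TZVP//B3LYP-D3(BJ)/def2-SVP in the gas phase on the Z-alkene path, 11.6 kcal/mol, is lower than that on the E-alkene path, 13.3 kcal/mol. The blind forecast of 2.5 kcal/mol for the gap by which the Z-alkene path would lie below the other, both barriers taken in electronic energy above the reactant at its lowest located minimum at ωB97M-V/def2-TZVP//B3LYP-D3(BJ)/def2-SVP in the gas phase, came out 0.8 kcal/mol too large, which counts as a hit.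

How far apart do the two paths stand? The barrier in electronic energy above the reactant at its lowest located minimum at ωB97M-V/def2-TZVP//B3LYP-D3(BJ)/def2-SVP in the gas phase of the Z-alkene path lies 1.7 kcal/mol below that of the E-alkene path. The Z-alkene path is favoured over the E-alkene path, of the paths computed. For comparison, the barrier in electronic energy above the reactant at its lowest located minimum at B3LYP-D3(BJ)/def2-SVP in the gas phase on the Z-alkene path, 7.7 kcal/mol, is lower than that on the E-alkene path, 9.2 kcal/mol. And the energy change from reactant to products? The reaction energy in electronic energy between the separate, relaxed molecules of the two sides at ωB97M-V/def2-TZVP//B3LYP-D3(BJ)/def2-SVP in the gas phase on the E-alkene path, -37.1 kcal/mol, and that on the Z-alkene path, -36.4 kcal/mol, are about the same.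

Now go to the saddle points. The bond orders are of Wiberg's kind, in the IAO basis, at B3LYP-D3(BJ)/def2-SVP. What do the two have in common? The transition state is early in both paths, and the two paths are about the same in the C8-N1 distance, the share of its change in bond order that C8-N1 has made and the share of its change in bond order that C5-N9 has made, all at the transition state.

What is left to tell them apart? On the E-alkene path the optimised structure has lengths of 1.74 Å for C8-N1 and 1.96 Å for C5-N9 at the E-alkene transition state. On the Z-alkene path you find lengths of 1.72 Å for C8-N1 and 1.89 Å for C5-N9 at the Z-alkene transition state. Put the two side by side at one bond: C5-N9 at the Z-alkene transition state, 1.89 Å, is shorter than that bond at the E-alkene transition state, 1.96 Å.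

And how does the barrier go with the C5-N9 distance at the transition state?

In this pair the lower barrier in electronic energy above the reactant at its lowest located minimum at ωB97M-V/def2-TZVP//B3LYP-D3(BJ)/def2-SVP in the gas phase goes with the shorter C5-N9 distance at the transition state.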